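We begin at the reactant end of the path, where every bond stands as drawn on the left of this reaction: `C[C:8](=[S:1])[O:4][c:3]1ccc(-c2ccc(Cl)cc2)cc1>>C[C:8]([S:1][c:3]1ccc(-c2ccc(Cl)cc2)cc1)=[O:4]`. Let us read the left side atom by atom. C8 carries a methyl group, a double bond to S1 and a single bond to O4. O4 in turn is joined to C3, a carbon of the first benzene ring. Para to C3 that ring bears a second benzene ring, and the second ring has a chlorine para to the link between the two.

Now the right side. C8 still carries its methyl group, but here it has the double bond to O4 and the single bond to S1, and it is S1 that is joined to C3. The two rings and the chlorine are drawn alike on both sides. As drawn, from left to right, this step is a 1,3 shift of an aryl group from oxygen to sulfur in O-aryl thiono compounds.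

So we mark up the board: C3-S1 forms and C3-O4 breaks. Reading the same two structures at C8, C8-S1 drops to a single bond and O4-C8 rises to a double bond. C3 is the one ring carbon whose neighbour changes, and C8 stays bonded to both S1 and O4 in both drawings.

Once we put energies on the board, unless the sentence names something else, read every energy as electronic energy at B3LYP-D3(BJ)/def2-SVP in the gas phase and every barrier as measured from the minimum at the reactant end of the path. And for the bonds, by bond order is meant the Wiberg bond order in the IAO basis.

We put a finger on C3 and its two partners, S1 and O4: 2% into the stretch of the path in which the bonds change, the electronic energy at B3LYP-D3(BJ)/def2-SVP in the gas phase stands at 16.0 kcal/mol above the minimum at the reactant end of the path; C3-S1 is 2.59 Å long (bond order 0.07), C3-O4 is 1.46 Å long (0.90).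

Where does the transition state lie? The transition state comes at 49% of the stretch of the path in which the bonds change. What does the bond order say of its position? The two forming and breaking bonds have made 54% of their change in bond order at the transition state, on average: by that measure (under 40% early, over 60% late) it is central; where it lies on the way, in per cent of the stretch, is another measure.

How high is that point? The calculation finds a barrier of 41.6 kcal/mol above the minimum at the reactant end of the path, in electronic energy at B3LYP-D3(BJ)/def2-SVP in the gas phase. Beside it stands a barrier of 43.7 kcal/mol above the minimum at the reactant end of the path, in electronic energy at ωB97M-V/def2-TZVP//B3LYP-D3(BJ)/def2-SVP in the gas phase. The path runs in one stage.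

We return to C3 with S1 and O4 once more in view: 49% into the stretch of the path in which the bonds change, the electronic energy at B3LYP-D3(BJ)/def2-SVP in the gas phase stands at 41.6 kcal/mol above the minimum at the reactant end of the path; C3-S1 is 2.29 Å long (bond order 0.54), C3-O4 is 1.87 Å long (0.43).

The path goes on beyond the point at 49% of that stretch: the energy there is still 52.6 kcal/mol above the minimum at the product end of the path. The step comes out with a reaction energy of -11.0 kcal/mol between the minima at the two ends of the path, in electronic energy at B3LYP-D3(BJ)/def2-SVP in the gas phase.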